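On the left of `O=C[C:3](C=O)=[S+:4][O-:8].c1coc([C:1]#[CH:2])n1>>O=C[C:3]1(C=O)[S:4][O:8][CH:2]=[C:1]1c1ncco1`, two aldehyde groups sit on C3, and C3 is double-bonded to S4, which carries O8. S4 has the formal positive charge and O8 the formal negative one. In the other partner, C1 carries an oxazole ring, joined through the ring carbon between the oxygen and the nitrogen, while C2 is the open end of the alkyne with its one hydrogen. Two bonds form: C3-C1 and O8-C2. The carbon with the two aldehyde groups therefore ends up next to the carbon with the oxazole ring, and the hydrogen-bearing carbon ends up on oxygen. C3-S4 drops to a single bond, and C1-C2 goes from a triple to a double bond. The product is a ring of five atoms, made up of C3, S4, O8, C2 and C1, and it carries no formal charges.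

The step drawn here, read from left to right, is a 1,3-dipolar cycloaddition of a sulfine (a thiocarbonyl oxide) to an alkyne.

At the saddle point, the reacting atoms form a ring of five atoms. That structure and the minima on both sides were optimised at B3LYP-D3(BJ)/def2-SVP in the gas phase. Each other level here is a single point on those same structures. As someone planning a route, I have two questions. How high is the barrier to this step? And how far does that number differ when the level changes and the structures stay as they are?

Unless something else is named, barriers are counted from the separated molecules and given in electronic energy, in the gas phase, at B3LYP-D3(BJ)/def2-SVP.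

Take the changes of level one at a time. With the basis set left alone, from B3LYP-D3(BJ)/def2-SVP to PBE0-D3(BJ)/def2-SVP//B3LYP-D3(BJ)/def2-SVP the barrier, counted from the separated molecules, moves by 0.8 kcal/mol: the two values count as about the same; both barriers are in electronic energy in the gas phase. With that basis set kept once again, from B3LYP-D3(BJ)/def2-SVP to ωB97X-D/def2-SVP//B3LYP-D3(BJ)/def2-SVP the barrier, counted from the separated molecules, rises by 5.5 kcal/mol; both barriers are in electronic energy in the gas phase. The last single point changes the basis set as well, and from B3LYP-D3(BJ)/def2-SVP to ωB97X-D/6-311+G(d,p)//B3LYP-D3(BJ)/def2-SVP the barrier, counted from the separated molecules, rises by 7.8 kcal/mol; both barriers are in electronic energy in the gas phase.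

Now for the barriers themselves, in the same order. The level of the optimisation comes out with a 7.5 kcal/mol barrier in electronic energy above the separated molecules at B3LYP-D3(BJ)/def2-SVP in the gas phase. Next in line stands a 6.7 kcal/mol barrier in electronic energy above the separated molecules at PBE0-D3(BJ)/def2-SVP//B3LYP-D3(BJ)/def2-SVP in the gas phase. The third entry is a 13.0 kcal/mol barrier in electronic energy above the separated molecules at ωB97X-D/def2-SVP//B3LYP-D3(BJ)/def2-SVP in the gas phase. The series closes with a 15.3 kcal/mol barrier in electronic energy above the separated molecules at ωB97X-D/6-311+G(d,p)//B3LYP-D3(BJ)/def2-SVP in the gas phase.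

A route also depends on what the whole change from the two starting molecules to the ring is worth. The level of the optimisation has a reaction energy of -65.3 kcal/mol in electronic energy between the separate, relaxed molecules of the two sides at B3LYP-D3(BJ)/def2-SVP in the gas phase. Next in line stands a reaction energy of -73.3 kcal/mol in electronic energy between the separate, relaxed molecules of the two sides at PBE0-D3(BJ)/def2-SVP//B3LYP-D3(BJ)/def2-SVP in the gas phase. The third entry is a reaction energy of -70.5 kcal/mol in electronic energy between the separate, relaxed molecules of the two sides at ωB97X-D/def2-SVP//B3LYP-D3(BJ)/def2-SVP in the gas phase. The series closes with a reaction energy of -63.4 kcal/mol in electronic energy between the separate, relaxed molecules of the two sides at ωB97X-D/6-311+G(d,p)//B3LYP-D3(BJ)/def2-SVP in the gas phase. Outside that comparison, ωB97M-V/def2-TZVP, which benchmarks usually find more accurate, gives this step a barrier of 18.0 kcal/mol and a reaction energy of -56.8 kcal/mol on the same geometries.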